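Take the drawing first: `O=C(C(F)(F)F)[CH:6]=[CH2:7].O=[N+]([O-])c1ccc([C:5](=[O:9])[O:8][OH:3])cc1>>O=C(C(F)(F)F)[C@H:6]1[CH2:7][O:3]1.O=[N+]([O-])c1ccc([C:5]([OH:9])=[O:8])cc1`. The alkene is `O=C(C(F)(F)F)[CH:6]=[CH2:7]`. Its double bond runs between C6 and C7. C6 holds one hydrogen and a carbonyl group, and the carbon of that carbonyl group holds a trifluoromethyl group. C7 is a plain methylene end, with two hydrogens and nothing else. The partner is the peracid `O=[N+]([O-])c1ccc([C:5](=[O:9])[O:8][OH:3])cc1`. Here C5 sits on a benzene ring that has a nitro group at the opposite position. C5 has a double bond to O9 and a single bond to O8, O8 is joined to O3, and O3 carries H3. So the reacting atoms of the peracid form a short chain, H3 on O3, O3 on O8, O8 on C5, with O9 also on C5.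

The step drawn here, read from left to right, is an epoxidation of an alkene by a peracid (the Prilezhaev reaction).

The right-hand side tells which bonds must change. In `O=C([C@H:6]1[CH2:7][O:3]1)C(F)(F)F` O3 is bonded to both C6 and C7, so C7-O3 and C6-O3 form. In `[O:8]=[C:5]([OH:9])c1ccc([N+](=O)[O-])cc1` the former H3 sits on O9 and O8 is bare of hydrogen. So O3-O8 breaks, O3-H3 breaks and H3-O9 forms. C7-C6 drops to a single bond. C5-O9 drops to a single bond, and O8-C5 rises to a double bond.

Numbers need their ground rules here. For what comes, energies are given in electronic energy at B3LYP-D3(BJ)/def2-SVP in the gas phase, unless something else is named, and a barrier is counted from the complex of the two partners. Bond changes are tracked too, and the charges are IAO charges and the bond orders are of Wiberg's kind, in the IAO basis.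

Where does the transition state lie? The transition state is reached at 39% of the stretch of the path in which the bonds change. The climb to it comes out as a 23.4 kcal/mol barrier at B3LYP-D3(BJ)/def2-SVP in the gas phase, in electronic energy, above the complex of the two partners. Run on the same geometry with a second method, the climb is a 32.4 kcal/mol barrier at ωB97M-V/def2-TZVP//B3LYP-D3(BJ)/def2-SVP in the gas phase, in electronic energy, above the complex of the two partners. How far have the bond changes come at that point? Judged by how far the bond changes have come at the transition state, 29% on average (under 40% early, over 60% late), the transition state is early; the per cent of the stretch says where it lies on the way, which is another measure.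

Now look at O3, at its two carbons C7 and C6, and at its bond to O8. At 50% of the stretch of the path in which the bonds change the electronic energy at B3LYP-D3(BJ)/def2-SVP in the gas phase is 21.5 kcal/mol above the complex of the two partners, with C7-O3 at 1.71 Å (bond order 0.62), C6-O3 at 2.14 Å (0.33), H3-O9 at 1.58 Å (0.18), O3-H3 at 1.03 Å (0.67), O3-O8 at 1.88 Å (0.41).

Do the bonds change together or one after the other? Along the path C6-O3 lags behind C7-O3. Along the path C7-O3 and O3-O8 change together, and along the path H3-O9 and O3-H3 change together.

Now turn to H3, on its way from O3 to O9. At 97% of the stretch of the path in which the bonds change the electronic energy at B3LYP-D3(BJ)/def2-SVP in the gas phase is 20.1 kcal/mol below the complex of the two partners, with C7-O3 at 1.41 Å (bond order 0.95), C6-O3 at 1.72 Å (0.78), H3-O9 at 1.00 Å (0.71), O3-H3 at 1.62 Å (0.14), O3-O8 at 2.26 Å (0.05).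

The path goes on beyond the point at 97% of that stretch: the energy there is still 30.4 kcal/mol above the minimum at the product end of the path. The step has a -50.5 kcal/mol reaction energy at B3LYP-D3(BJ)/def2-SVP in the gas phase, in electronic energy, between the minima at the two ends of the path.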